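How high is the barrier when this diazo compound closes a ring onto the alkene, and how far does that figure shift from one surrounding to another?

Let us look for the ring of atoms in which the bonds change, and start from the reaction as drawn: `C[C:6](C)=[N+:1]=[N-:7].CS(=O)(=O)[C:9](C)=[CH2:2]>>CS(=O)(=O)[C@:9]1(C)[C:6](C)(C)[N:1]=[N:7][CH2:2]1`. At the saddle point the reacting atoms form a ring of five atoms, and we can name them by walking round it: C6, N1, N7, C2, C9, and back to C6.

Now take the partners one at a time. In the diazo compound, C6 carries two methyl groups and is double-bonded to N1. N1 bears the formal plus charge and is double-bonded to N7, the terminal nitrogen, which bears the formal minus charge. So C6, N1 and N7 make a chain of three atoms whose ends are C6 and N7. In the alkene, C9 carries a methyl group and the methylsulfonyl group, and it is double-bonded to C2, a methylene end.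

Next, read the product. C6 is joined to C9 and N7 is joined to C2, so a five-membered ring closes. Two bonds form, then: C6-C9 and N7-C2. C6-N1 drops to a single bond, and so does C9-C2. N1-N7 is drawn double on both sides of the arrow. The sulfur keeps its two oxygens and its methyl group, and its bond to C9 stays intact. C9 now bears four different groups and is drawn with a defined configuration. C2 keeps its two hydrogens and stands between N7 and C9 in the ring.

What remains is the height of the pass between the two partners and this ring.

Each number in a solvent rests on single points at the gas-phase geometries, in electronic energy at B3LYP-D3(BJ)/def2-SVP, and is set against the gas phase; the barrier is counted from the complex of the two partners; up to 0.5 kcal/mol counts as about the same. For the step that joins C6 to C9 and N7 to C2, the calculation finds a barrier of 13.2 kcal/mol in the gas phase. For acetonitrile, the conductor-like model lowers the barrier by 0.2 kcal/mol; SMD lowers it by 0.3 kcal/mol: both count as about the same as in the gas phase. For toluene, the conductor-like model lowers the barrier by 0.1 kcal/mol; SMD leaves it unchanged to the tenth of a kcal/mol: both count as about the same as in the gas phase. Acetonitrile and toluene leave the barrier about where the other does, 0.1 kcal/mol apart, both in the conductor-like model. The charges are IAO charges. The labelled atoms are C6, N1 and N7 of the diazo unit and C9 and C2 of the alkene unit, and at them C6-C9 and N7-C2 form, and C6-N1 and C9-C2 each drop to a single bond. Signs aside, the labelled atoms bear 0.11 e less charge at the transition state than at the reactant end of the path. In every 100 steps computed alike whose labelled atoms bear over 0.10 e less charge, signs aside, at the transition state, acetonitrile in the conductor-like model lowers the barrier in 31, raises it in 34 and leaves it about the same in 35: this step belongs to the 35 with about the same barrier; in SMD acetonitrile leaves this step's barrier about the same.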